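`CC1(C)Cc2nc(-c3ccccc3)ccc2[C:6](=[O:5])C1.[IrH+:1]<-1<-2<-3<-4<-5(<-[cH]6[cH-]1[cH]2[cH]3[cH]64)[O:3]CC[NH:4]5C`

Take first the groups next to the metal, Ir1, in this step: `CC1(C)Cc2nc(-c3ccccc3)ccc2[C:6](=[O:5])C1.[IrH+:1]<-1<-2<-3<-4<-5(<-[cH]6[cH-]1[cH]2[cH]3[cH]64)[O:3]CC[NH:4]5C>>CC1(C)Cc2nc(-c3ccccc3)ccc2[C@@H:6]([OH:5])C1.[Ir+:1]1<-2<-3<-4<-5(<-[cH]6[cH-]5[cH]4[cH]3[cH]62)[O:3]CC[N:4]1C`

The ligands on Ir1 at the start include cyclopentadienyl and an amino alkoxide. O3 and N4 both sit on Ir1, and a carbon chain joins them, closing a ring with the metal. H1 sits on Ir1 as well, and N4 carries H4 and a methyl group. The charges drawn on the metal and on its ring cancel, and the complex is neutral. The source of the energies and geometries is OrbMol v2 (a neural network potential). The other molecule is a ketone: O5 sits on C6, and C6 belongs to a ring fused to a pyridine that bears a phenyl group. That same ring also holds a carbon with twin methyl groups. The two drawn molecules lie together as one complex at the start and at the end.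

Which atoms move? As the drawing has it, C6-H1 and O5-H4 form while Ir1-H1 and N4-H4 break. What happens here is the reduction of a carbonyl group by an iridium hydride and the amine bound beside it. The product is an alcohol on the same ring, with C6 drawn as a stereocentre, and the metal fragment keeps O3, N4 and its ring ligand.

Now for what the drawing leaves open. Which side of the ketone takes H1? The aromatic ring on C6 faces the ring ligand of Ir1, and the opposite arrangement was not computed. How far along is the transfer at the transition state? The hydride still bridges metal and carbon at the transition state, nearer to carbon, while the proton is on the move.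

Follow the hydride first. In the starting form Ir1-H1 is 1.59 Å, at the top of the barrier 1.98 Å, while C6-H1 passes from 1.22 Å at the top of the barrier to 1.10 Å in the final form. The angle Ir1-H1-C6 measures 146° at the top of the barrier. Now follow H4. N4-H4 passes from 1.02 Å in the starting form to 1.14 Å at the top of the barrier, and O5-H4 is 0.98 Å in the final form. The angle N4-H4-O5 measures 170° at the top of the barrier. No length is given for O5-H4 at the transition state, where the method is less sure. What happens to the frame around these atoms? O5-C6 measures 1.32 Å at the top of the barrier, against 1.22 Å in the starting form and 1.41 Å in the final form, and Ir1-N4 reads 2.09 Å at the top of the barrier, against 2.15 Å in the starting form and 1.95 Å in the final form. Ir1-O3 passes from 2.05 Å in the starting form to 1.98 Å at the top of the barrier and to 1.96 Å in the final form.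

OrbMol v2 aims to copy ωB97M-V/def2-TZVPD; a small network trained at this level on like steps corrected its electronic energies. What does the climb cost? The zero is the starting form, with gas-phase electronic energy. The step carries a barrier that comes to 24.2 kcal/mol. The barrier starts from a single conformer and arrangement of the partners, and a lower one may exist. The end lies 9.1 kcal/mol above the start, which leaves 15.1 kcal/mol for the reverse step. Zero-point energy is left out of the electronic energies, while a hydrogen moves in this step.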